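Question: what barrier does the calculation give for the step `Fc1ccccc1[C:3]#[N+:1][S-:2].FC(F)(F)[C:6]#[CH:8]>>Fc1ccccc1-[c:3]1[n:1][s:2][cH:8][c:6]1C(F)(F)F`, and what allowance does its class call for on a next step?

C3 of `Fc1ccccc1[C:3]#[N+:1][S-:2]` carries a benzene ring, and the ring carbon next to the one bonded to C3 bears a fluorine atom. C3 is joined by a triple bond to N1, which carries a formal positive charge. N1 is joined to S2, which carries a formal negative charge and has no other neighbour. In `[CH:8]#[C:6]C(F)(F)F` the triple bond runs between C6 and C8. C6 bears the trifluoromethyl group and C8 bears one hydrogen atom. As drawn, from left to right, this step is a 1,3-dipolar cycloaddition of a nitrile sulfide to an alkyne.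

The nitrile sulfide has its two ends at C3 and S2, with N1 between them, and the alkyne offers C6 and C8. Two bonds form. C3-C6 joins the carbon with the benzene ring to the carbon with the trifluoromethyl group. S2-C8 joins the sulfur to the carbon with the hydrogen. No bond breaks, and every atom of both reactants stays in the product. C3-N1 is drawn as a triple bond in the reactant and as a ring bond in the product, and C6-C8 likewise. New in `Fc1ccccc1-[c:3]1[n:1][s:2][cH:8][c:6]1C(F)(F)F` is a five-membered ring of C3, N1, S2, C8 and C6. In that ring, C3 keeps the fluorinated benzene ring, C6 the trifluoromethyl group and C8 its hydrogen, while N1 and S2 bear no substituent and no formal charge.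

Geometries from B3LYP-D3(BJ)/def2-SVP; on them electronic energies in the gas phase, barriers from the separated molecules. 2.8 kcal/mol at B3LYP-D3(BJ)/def2-SVP, 6.3 kcal/mol at B3LYP-D3(BJ)/def2-TZVP: this step's barrier moves by +3.5 kcal/mol between the two. Among the 298 steps of its class computed alike the median move is +2.4 kcal/mol; between +1.8 kcal/mol and +3.4 kcal/mol lie eight of ten: this step lies over the upper end of that span. Add the class's median to a barrier at B3LYP-D3(BJ)/def2-SVP: in eight of ten or more of these steps the sum lay within 1.0 kcal/mol of the barrier at B3LYP-D3(BJ)/def2-TZVP; on a next step of the class allow for as much. This step's own sum, 5.2 kcal/mol, misses its barrier at B3LYP-D3(BJ)/def2-TZVP by 1.1 kcal/mol: more than the allowance.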